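Methyl groups sit on three atoms of the ring in `C[N:5]1C[CH:3](C)[O:6][CH:8]1C>>C[CH:8]=[O:6].C[N:5]1C[CH:3]1C`: on the nitrogen N5, on C3 and on C8. C3 is bonded to the ring oxygen O6 and to a methylene group, which joins it to N5. C8 stands between N5 and O6, so it carries two ring heteroatoms and its methyl group. The reactant ring has five atoms; the products are a three-membered ring that keeps N5 and C3 and an aldehyde built on C8 and O6. C3-N5 forms, C3-O6 and C8-N5 break, and C8-O6 rises to a double bond.

From these structures the forecaster reasoned that the lone pair on N5 would push onto C3 from the back side as the carbon-oxygen bond stretched, though it was mistaken about the side: the ring ties N5 to O6 through C8 and so holds it on the front side. The methyl group on C3 would help with the positive character developing at that carbon. The forecaster concluded that C3-N5 would change before C8-N5. It reasoned that C8-N5 would give way only once the new three-membered ring was largely in place. The path should thus have two stages, ring contraction and then expulsion of the aldehyde. The forecaster argued that the transition state would pay for breaking a strong carbon-oxygen bond and for building the new ring. It also expected the stabilisation at C8 to be lost before the carbonyl was complete. The forecaster judged that the transition state would be late, with a structure close to the ring-contracted species.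

The level is B3LYP-D3(BJ)/def2-SVP in the gas phase and the energies are given in electronic energy, unless something else is named; a barrier is counted from the minimum at the reactant end of the path. The charges are IAO charges and the bond orders are of Wiberg's kind, in the IAO basis. Three bonds at C3 and C8 are the ones to read here: at 1% of the stretch of the path in which the bonds change the electronic energy at B3LYP-D3(BJ)/def2-SVP in the gas phase is 31.5 kcal/mol above the minimum at the reactant end of the path, with C3-N5 at 2.21 Å (bond order 0.05), C3-O6 at 1.68 Å (0.84), C8-N5 at 1.45 Å (0.99).

Where does the transition state lie? The transition state comes at 41% of the stretch of the path in which the bonds change. The blind forecast that the transition state would be late does not hold: judged by how far the bond changes have come, the transition state is central. The calculation finds a barrier of 73.3 kcal/mol in electronic energy above the minimum at the reactant end of the path at B3LYP-D3(BJ)/def2-SVP in the gas phase. Beside it stands a barrier of 79.9 kcal/mol in electronic energy above the minimum at the reactant end of the path at ωB97M-V/def2-TZVP//B3LYP-D3(BJ)/def2-SVP in the gas phase. As for the height, the blind forecast of 52.0 kcal/mol for the barrier in electronic energy above the minimum at the reactant end of the path at B3LYP-D3(BJ)/def2-SVP in the gas phase lies 21.3 kcal/mol under the calculated value.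

Do the bonds change together or one after the other? Along the path C3-O6 changes before C8-N5. C3-O6 reaches half of its change at 29% of the stretch of the path in which the bonds change, and C8-N5 reaches half of its change at 70% of that stretch. Regarding C3-N5 and C8-N5, the blind forecast that C3-N5 would change before C8-N5 along the path has the numbers leaning in its favour: they put C3-N5 ahead, though not by enough on every measure for a firm call. The forecast that the path would run in two stages does not hold: the path has a single stage.

The bonds at N5 come next: at 50% of the stretch of the path in which the bonds change the electronic energy at B3LYP-D3(BJ)/def2-SVP in the gas phase is 69.7 kcal/mol above the minimum at the reactant end of the path, with C3-N5 at 1.92 Å (bond order 0.60), C3-O6 at 2.50 Å (0.12), C8-N5 at 1.58 Å (0.75). The point at 50% of that stretch is not the path's end: its energy stands 42.1 kcal/mol above the minimum at the product end of the path. The step has a reaction energy in electronic energy between the minima at the two ends of the path at B3LYP-D3(BJ)/def2-SVP in the gas phase that comes to 27.6 kcal/mol.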